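The bonds to be made and broken carry their atom labels in the reaction: `O=[c:3]1[o:9][n:4][c:8](-[c:7]2ccc(C3CCC3)nc2)[o:5]1>>O=[C:3]=[O:9].c1c[c:7]([N:4]=[C:8]=[O:5])cnc1C1CCC1`. The step drawn here, read from left to right, is a loss of carbon dioxide from a dioxazolone to an isocyanate (the Lossen type).

The starting material `O=[c:3]1[o:9][n:4][c:8](-[c:7]2ccc(C3CCC3)nc2)[o:5]1` holds a five-membered ring of C3, O9, N4, C8 and O5: two carbons, two oxygens and one nitrogen. C3 stands between the two ring oxygens, O9 and O5, and carries a third oxygen outside the ring as a carbonyl group. O9 is bonded to N4, and N4 is bonded to C8. The ring nitrogen N4 bears no substituent of its own. C8 stands between N4 and O5 and bears the one substituent on this ring, a pyridine ring joined through its carbon C7. The pyridine nitrogen lies two ring bonds from C7, and the ring carbon on its other side carries a cyclobutyl group, a four-membered carbon ring. Neither the pyridine nitrogen nor the cyclobutyl group has a bond that changes in this reaction.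

Three bonds break and one forms. Two of the breaking bonds lie in the five-membered ring: N4-O9 breaks, and C3-O5 breaks. The third lies outside that ring: C7-C8 breaks, and C7-N4 forms as the new bond, which places the pyridine ring on nitrogen in the product. C8-O5 rises to a double bond, and O9-C3 rises to a double bond.

The five-membered ring is gone, and two molecules stand in its place. One is `O=[C:3]=[O:9]`, carbon dioxide, in which C3 now bears two double-bonded oxygens. The other is `[O:5]=[C:8]=[N:4][c:7]1ccc(C2CCC2)nc1`, in which the pyridine carbon C7 now bears the isocyanate group, with N4 and C8 still bonded to each other and O5 at the end of the chain.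

In this class one molecule passes through the saddle point; level, geometries and harmonic frequencies: B3LYP-D3(BJ)/def2-SVP; an ideal gas, 298.15 K, 1 atm; barriers count from the reactant at its lowest located minimum. A Gibbs free energy of activation adds to the electronic barrier the changes in zero-point energy, thermal enthalpy and, times minus the temperature, entropy. This reaction's barrier: 42.1 kcal/mol in electronic energy, 37.3 kcal/mol in free energy; the correction is -4.8 kcal/mol. One molecule keeps its translation and nearly all its rotation: the entropy term alone comes to -2.3 kcal/mol. 233 reactions of the class are counted: their median correction is -4.2 kcal/mol, and four of five run from -4.8 kcal/mol to -3.7 kcal/mol; here it lies at the lower end of that range. Among these reactions a correction of -4.2 kcal/mol brought the electronic barrier to the one in free energy, within a margin of 0.6 kcal/mol, in at least four cases in five. 42.1 kcal/mol less 4.2 kcal/mol leaves 37.9 kcal/mol; computed: 37.3 kcal/mol; the gap, 0.6 kcal/mol, lies inside the margin.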